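Bonds to make in `CN(C)C(=O)[CH:4]=[N+:3]=[N-:2].C/[CH:5]=[CH:7]/C=O>>CN(C)C(=O)[C@@H:4]1[N:3]=[N:2][C@@H:7](C=O)[C@@H:5]1C`: C4-C5 and N2-C7. Nothing breaks outright here. C4-N3 drops to a single bond, and C5-C7 drops to a single bond. N3-N2 is drawn double on both sides of the arrow, so the drawing alone tells me nothing about that one.

Now the two molecules, atom by atom. The diazo compound `CN(C)C(=O)[CH:4]=[N+:3]=[N-:2]` has a chain of three atoms, C4, N3, N2. C4 carries one hydrogen and the dimethylamide group, N3 has the formal plus charge, and N2 has the formal minus charge. The aldehyde `C/[CH:5]=[CH:7]/C=O` has C5 and C7 joined by a double bond drawn trans. C5 carries one hydrogen and the methyl group; C7 carries one hydrogen and the formyl group.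

Next, who bonds to whom. C4 and N2 are the two ends of the chain, and C5 and C7 are the two ends of the double bond. The labels pair them like this: C4 bonds to the carbon with the methyl group, and N2 bonds to the carbon with the formyl group. Walk round from there: C4, N3, N2, C7, C5 and back to C4. That walk is a ring of five atoms in the product `C[C@H:5]1[C@H:7](C=O)[N:2]=[N:3][C@H:4]1C(=O)N(C)C`. Inside that ring N3 and N2 stand joined by a double bond, and the formal charges of the diazo unit are gone. C4 still has the dimethylamide group, C5 the methyl group and C7 the formyl group, each of the three with one hydrogen. All of this happens in one step, with one saddle point between the complex of the two molecules and the product. At that saddle point the reacting atoms form a ring of five atoms: C4, N3, N2, C7 and C5.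

No structure was relaxed in a solvent: each number there rests on single points at the gas-phase geometries and is set against the gas phase; energies are electronic, at B3LYP-D3(BJ)/def2-SVP, the barrier counted from the complex of the two partners; 0.5 kcal/mol or less counts as about the same. In the calculation the step has a barrier of 19.7 kcal/mol in the gas phase. In the conductor-like model acetonitrile lowers the barrier by 2.4 kcal/mol and toluene lowers it by 1.3 kcal/mol. In SMD acetonitrile lowers the barrier by 3.0 kcal/mol and toluene lowers it by 1.7 kcal/mol. The two continuum models part most for acetonitrile: SMD gives a barrier 0.6 kcal/mol lower than the conductor-like model. Charges are IAO charges. The labelled atoms are C4, N3 and N2 of the diazo unit and C5 and C7 of the carbon-carbon double bond: C4-C5 and N2-C7 form, C4-N3 drops to a single bond, and C5-C7 drops to a single bond. At the transition state the labelled atoms bear 0.22 e less charge, signs aside, than at the reactant end of the path. Take 100 steps computed alike whose labelled atoms bear over 0.10 e less charge, signs aside, at the transition state: acetonitrile in the conductor-like model lowers the barrier in 31 of them, leaves it about the same in 35 and raises it in 34; this step is among the 31 with the lower barrier; in SMD acetonitrile lowers this step's barrier.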